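`Fc1cc(F)cc([C:8]#[N+:9][S-:1])c1.CC(C)(C)[C:6]#[CH:2]>>CC(C)(C)[c:6]1[c:8](-c2cc(F)cc(F)c2)[n:9][s:1][cH:2]1`

`C[C:8]#[N+:9][S-:1].CC(C)(C)[C:6]#[CH:2]>>CC(C)(C)[c:6]1[c:8](C)[n:9][s:1][cH:2]1`

Each of the two reactions drawn here, read from left to right, is a 1,3-dipolar cycloaddition of a nitrile sulfide to an alkyne.

The two structures differ at one position, the group on C8: a 3,5-difluorophenyl group in the 3,5-difluorophenyl member and a methyl group in the methyl member. C8 is itself a reacting atom that gains a bond in each reaction, and the changed group stands directly on it. In the 3,5-difluorophenyl member, a ring carbon of the phenyl group is bonded to C8, and the two fluorine atoms occupy the ring positions meta to that carbon. In the methyl member, the methyl carbon is bonded to C8.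

Each nitrile sulfide is a chain of three atoms, C8, N9 and S1, drawn with a C8-N9 triple bond, a positive formal charge on N9 and a negative formal charge on S1. The partner is the same terminal alkyne in both members: C6 carries a tert-butyl group, C2 carries a hydrogen, and C6-C2 is drawn as a triple bond.

In both reactions, two bonds form: C8-C6 and S1-C2. No bond breaks as drawn. C8-N9 and C6-C2 remain as links between the same atoms, now drawn as ring bonds, and the nitrogen-sulfur bond also stays in place.

Each product is a five-membered isothiazole ring. Its atoms run S1, N9, C8, C6, C2, with the changed group on C8, the tert-butyl group on C6 and the hydrogen on C2.

No lower barrier is named where the two lie within 1.0 kcal/mol; one set of geometries, from the gas phase, serves both media; both members' barriers are counted from the separated molecules; the kind of energy and the level stay the same throughout: electronic energy, at B3LYP-D3(BJ)/def2-SVP.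

The 3,5-difluorophenyl member comes to a barrier of 11.9 kcal/mol in the gas phase, the methyl member to one of 12.2 kcal/mol, a gap of 0.3 kcal/mol: too close to call.

For the 3,5-difluorophenyl member the barrier in a conductor-like polarizable continuum model of acetonitrile is 14.5 kcal/mol, for the methyl member it is 16.2 kcal/mol; between the two lies a gap of 1.7 kcal/mol, the 3,5-difluorophenyl member being the lower.

Going from the gas phase to the conductor-like model of acetonitrile, the barrier of the 3,5-difluorophenyl member moves by +2.6 kcal/mol, that of the methyl member by +4.0 kcal/mol; the methyl member's barrier less the 3,5-difluorophenyl member's makes a gap of +0.3 kcal/mol before the change and of +1.7 kcal/mol after, a move of 1.4 kcal/mol.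

Across 312 counted pairs of 247 reactions in this class, the same change of medium moves a barrier by 2.4 kcal/mol in the median and a pair's gap by 0.2 kcal/mol, sizes without sign; eight of ten gaps move by 0.6 kcal/mol or less; among the 99 pairs with a called gap in the gas phase the order is the same in the conductor-like model of acetonitrile for 75, the other way round for none and too close to call for 24; this pair is among those counted.

For a further pair of this class, the gap in the conductor-like model of acetonitrile is estimated as the gap in the gas phase, plus or minus 0.6 kcal/mol in eight cases of ten; against a gap's 0.2 kcal/mol, a barrier's own median move is 2.4 kcal/mol: twice as much or more; these numbers are on the change of medium alone, not on how true the continuum model is.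

For this pair the gap's move is 1.4 kcal/mol: beyond the 0.6 kcal/mol that covers eight cases of ten; the order of the two is too close to call in the gas phase and called in the conductor-like model of acetonitrile, with the 3,5-difluorophenyl member the lower.

How often such an estimate holds was counted on some computed cases of the class; for further cases it may hold less often.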